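In `COC[C@H:6]([CH:5]=[CH2:8])[S:4][C:9]#[N:1]>>COC/[CH:6]=[CH:5]/[CH2:8][N:1]=[C:9]=[S:4]`, the reactant's stereogenic carbon C6 bears a methoxymethyl group, one hydrogen, sulfur S4 and a vinyl group made of C5 and C8, while S4 carries the cyano group of C9 and N1. As drawn, from left to right, this step is a [3,3]-sigmatropic rearrangement of an allylic cyanate or thiocyanate to an isocyanate or isothiocyanate. The nitrogen N1 of the cyano group and the unsubstituted methylene end C8 of the vinyl group are the atoms that join: N1-C8 forms and S4-C6 breaks. At the saddle point the reacting atoms form a ring of six atoms. C5-C8 drops to a single bond and C6-C5 rises to a double bond, drawn trans. C9-S4 rises to a double bond, and the triple bond N1-C9 becomes a double bond. In the product, C8 is a methylene bearing the new isothiocyanate group, and C6 is an alkene carbon bearing the methoxymethyl group. On geometries from B3LYP-D3(BJ)/def2-SVP throughout: electronic energies in the gas phase, with barriers from the reactant at its lowest located minimum. At M06-2X/def2-TZVP this step's barrier is 26.6 kcal/mol, at ωB97M-V/def2-TZVP 27.7 kcal/mol: a move by +1.1 kcal/mol. Among the 171 steps of its class computed alike the median move is -2.2 kcal/mol; between -2.8 kcal/mol and +0.3 kcal/mol lie eight of ten: this step lies over the upper end of that span. A median move of -2.2 kcal/mol is less than the scatter around it: the allowance counts for more than the median; what carries over to a next step computed alike is the barrier at M06-2X/def2-TZVP plus the class's median, with an allowance of 2.5 kcal/mol, as an estimate of the barrier at ωB97M-V/def2-TZVP: of the steps counted, eight of ten or more bear that out. With nothing added this step's barriers at M06-2X/def2-TZVP and at ωB97M-V/def2-TZVP lie 1.1 kcal/mol apart; the sum with the median, 24.4 kcal/mol, is 3.3 kcal/mol off, outside the allowance; here the barrier at M06-2X/def2-TZVP taken as it is lies nearer than the sum. The 171 steps counted do not include this step.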